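A discussion of this case starts from the drawing. In `C[CH:9]=[N+:1]=[N-:3]`, C9 carries a methyl group and one hydrogen and is joined to N1, which is joined in turn to the terminal nitrogen N3; the drawing puts a formal positive charge on N1 and a formal negative charge on N3. In `CN(C)C(=O)[C:2]#[N:7]`, C2 is joined to the carbonyl carbon of the dimethylamide group on one side and to N7 on the other, and N7 has no further neighbour. The two partners are drawn as giving `CN(C)C(=O)[C:2]1=[N:7][N:3]=[N:1][C@@H:9]1C`. As drawn, from left to right, this step is a 1,3-dipolar cycloaddition of a diazo compound to a nitrile.

Read from the structures, two bonds form, C9-C2 and N3-N7, and they close a ring of five atoms: C2, N7, N3, N1 and C9. The methyl group stays on C9, the dimethylamide group stays on C2, and the ring as drawn bears no formal charges. C9-N1 drops to a single bond. C2-N7 is drawn as a triple bond in the nitrile and as a double bond in the ring. N1-N3 is drawn as a double bond on both sides. In the ring, C9 has four different neighbours.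

The course of the step lies in the calculated path for this one pair of partners. Barriers are counted from the complex of the two partners; unless something else is named they are given in electronic energy, in the gas phase, at B3LYP-D3(BJ)/def2-SVP. By bond order is meant the Wiberg bond order in the IAO basis, by charge the IAO charge.

The atoms to watch are C9 and C2, and N3 and N7. 3% into the stretch of the path in which the bonds change, the electronic energy at B3LYP-D3(BJ)/def2-SVP in the gas phase stands at 9.8 kcal/mol above the complex of the two partners; C9-C2 is 2.61 Å long (bond order 0.08), N3-N7 is 2.76 Å long (0.04).

Where does the transition state lie? The transition state comes at 40% of the stretch of the path in which the bonds change. The calculation gives a barrier in electronic energy above the complex of the two partners at B3LYP-D3(BJ)/def2-SVP in the gas phase that comes to 15.7 kcal/mol. Beside it stands a barrier in electronic energy above the complex of the two partners at ωB97M-V/def2-TZVP//B3LYP-D3(BJ)/def2-SVP in the gas phase that comes to 16.9 kcal/mol. The path runs in one stage.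

How far have the two forming bonds come at that saddle point? The two forming bonds have made 31% of their change in bond order at the transition state, on average: by that measure (under 40% early, over 60% late) it is early; where it lies on the way, in per cent of the stretch, is another measure.

Do C9-C2 and N3-N7 change together or one after the other? Along the path C9-C2 changes before N3-N7. C9-C2 is half changed at 44% of the stretch of the path in which the bonds change, and N3-N7 is half changed at 65% of that stretch.

The next place to look is again at C9-C2 and N3-N7. 51% into the stretch of the path in which the bonds change, the electronic energy at B3LYP-D3(BJ)/def2-SVP in the gas phase stands at 13.4 kcal/mol above the complex of the two partners; C9-C2 is 1.81 Å long (bond order 0.63), N3-N7 is 2.36 Å long (0.34).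

The point at 51% of that stretch is not the path's end: its energy stands 22.5 kcal/mol above the minimum at the product end of the path. For the step as a whole the calculation finds a reaction energy in electronic energy between the minima at the two ends of the path at B3LYP-D3(BJ)/def2-SVP in the gas phase that comes to -9.1 kcal/mol.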